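All four paths start from the same two molecules: the diene `O=[N+]([O-])/[CH:7]=[CH:3]/[CH:8]=[CH2:9]` and the aldehyde `FC[CH:5]=[O:1]`. The nitro group sits on C7, at one end of the chain of C7, C3, C8 and C9, and C9 is the bare methylene end. The aldehyde brings C5 and O1, and C5 carries the fluoromethyl group. In every drawn product the two chain ends are tied to those two atoms, a ring of six atoms closes with O1 in it, and the nitro group stays on C7. Two bonds form in each case. C5-O1 drops to a single bond, C3-C7 and C8-C9 drop to single bonds, and C3-C8 rises to a double bond.

The fork lies in which chain end meets which atom of the aldehyde. On the meta paths, C9-C5 and C7-O1 form: `O=[N+]([O-])/[CH:7]=[CH:3]/[CH:8]=[CH2:9].FC[CH:5]=[O:1]>>O=[N+]([O-])[C@@H:7]1[CH:3]=[CH:8][CH2:9][C@H:5](CF)[O:1]1`. On the ortho paths, C7-C5 and C9-O1 form: `O=[N+]([O-])/[CH:7]=[CH:3]/[CH:8]=[CH2:9].FC[CH:5]=[O:1]>>O=[N+]([O-])[C@@H:7]1[CH:3]=[CH:8][CH2:9][O:1][C@H:5]1CF`. Each pair then splits into an endo and an exo path with the same new bonds, and the two drawn products of a pair differ only in the handedness at C7. The exo meta product is `O=[N+]([O-])[C@H]1C=CC[C@H](CF)O1`, and the endo ortho product is `O=[N+]([O-])[C@H]1C=CCO[C@H]1CF`.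

That leaves four paths and several open questions for anyone planning this ring closure. How far have the new bonds come at each transition state? How high is each barrier? Does the choice of ends count for as much as the choice of endo or exo? Do the two new bonds of a path keep pace with each other?

A note on the bookkeeping: charges are IAO charges and bond orders are Wiberg bond orders in the IAO basis, at B3LYP-D3(BJ)/def2-SVP. On all four paths the reacting atoms form a ring of six atoms at the transition state. For the meta pair, the two forming bonds have made 41% of their change in bond order on average at the transition state of the endo meta path, and the two forming bonds have made 40% of their change in bond order on average at the transition state of the exo meta path. For the ortho pair, the two forming bonds have made 39% of their change in bond order on average at the transition state of the exo ortho path, and the two forming bonds have made 41% of their change in bond order on average at the transition state of the endo ortho path.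

Now the height of each climb from the common start. What follows is electronic energy at ωB97M-V/def2-TZVP on geometries from B3LYP-D3(BJ)/def2-SVP in the gas phase, with each barrier counted from the separated molecules, wherever nothing else is named. For the four transition states, in rising order of the barrier in electronic energy above the separated molecules at ωB97M-V/def2-TZVP//B3LYP-D3(BJ)/def2-SVP in the gas phase: the exo ortho path, 22.3 kcal/mol, and the endo ortho path, 23.0 kcal/mol, about the same; the endo meta path, 24.9 kcal/mol; the exo meta path, 26.8 kcal/mol. Within the ortho pair, the barrier in electronic energy above the separated molecules at ωB97M-V/def2-TZVP//B3LYP-D3(BJ)/def2-SVP in the gas phase of the endo ortho path and that of the exo ortho path lie 0.7 kcal/mol apart, which counts as about the same. Between those two, the exo ortho path and the endo ortho path lie too close to name a winner. Set against the meta pair, the barrier in electronic energy above the separated molecules at ωB97M-V/def2-TZVP//B3LYP-D3(BJ)/def2-SVP in the gas phase of the endo meta path lies 2.6 kcal/mol above that of the exo ortho path, and the barrier in electronic energy above the separated molecules at ωB97M-V/def2-TZVP//B3LYP-D3(BJ)/def2-SVP in the gas phase of the exo meta path lies 4.5 kcal/mol above that of the exo ortho path. Across the series the calculation has a range of 4.5 kcal/mol between the lowest and the highest value of the barrier in electronic energy above the separated molecules at ωB97M-V/def2-TZVP//B3LYP-D3(BJ)/def2-SVP in the gas phase in the series.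

What sets the four transition states apart? Start with their place along the path. For the ortho pair, the transition state of the exo ortho path is early, and the transition state of the endo ortho path is central. For the meta pair, the transition state of the endo meta path is central, and the transition state of the exo meta path is central.

Do the two new bonds keep pace? In rising order of the synchronicity at the transition state: the endo meta path, 0.82, and the exo meta path, 0.83, about the same; the endo ortho path, 0.95, and the exo ortho path, 0.96, about the same. Looking at one path alone, C9-O1 and C7-C5 are about equally far along at the transition state of the exo ortho path.

Then the charges, with the oxygen of the aldehyde to begin with: in rising order of the charge on O1 at the transition state: the endo meta path, -0.43 e, and the exo meta path, -0.43 e, and the endo ortho path, -0.42 e, about the same; the exo ortho path, -0.39 e. Now the chain ends and C5, keeping in mind that C9 meets C5 on the meta paths and C7 meets C5 on the ortho paths. The endo meta path has C9 with a charge of -0.27 e at the transition state of the endo meta path, C7 with a charge of 0.03 e and C5 with a charge of 0.15 e. The exo meta path has C9 with a charge of -0.27 e at the transition state of the exo meta path, C7 with a charge of 0.04 e and C5 with a charge of 0.14 e. The exo ortho path has C7 with a charge of -0.15 e at the transition state of the exo ortho path, C9 with a charge of -0.10 e and C5 with a charge of 0.16 e. The endo ortho path has C7 with a charge of -0.13 e at the transition state of the endo ortho path, C9 with a charge of -0.10 e and C5 with a charge of 0.16 e.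

That leaves the finished rings. In rising order of the reaction energy in electronic energy between the separate, relaxed molecules of the two sides at ωB97M-V/def2-TZVP//B3LYP-D3(BJ)/def2-SVP in the gas phase: the exo meta path, -34.0 kcal/mol; the endo meta path, -31.7 kcal/mol; the endo ortho path, -27.8 kcal/mol, and the exo ortho path, -27.4 kcal/mol, about the same. Does the reaction energy go along with the barrier here? Among the four paths, in every pair that differs in both, the lower barrier in electronic energy above the separated molecules at ωB97M-V/def2-TZVP//B3LYP-D3(BJ)/def2-SVP in the gas phase goes with the higher reaction energy between the separate, relaxed molecules of the two sides.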